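`CO[C:5]1([OH:1])O[CH2:9]1.[O:2]=[CH2:4]`

To make C9-C4 and O2-H1 and to break C9-C5 and O1-H1 in `CO[C:5]1([OH:1])O[CH2:9]1.[O:2]=[CH2:4]>>CO[C:5](O[CH2:9][CH2:4][OH:2])=[O:1]`, what has to happen at the named atoms? In this step a carbon-carbon bond forms, a hydrogen-oxygen bond forms, a carbon-carbon bond breaks, a hydrogen-oxygen bond breaks, a carbon-oxygen single bond becomes a double bond and a carbon-oxygen double bond becomes a single bond; the steps of its class, steps that start from two molecules, taken from a public data set and computed anew, all share this pattern of bonds between the same elements. Of a structure only the changing bonds, and which of them have an atom in common, decide on membership; 10 non-hydrogen atoms is the largest member's size.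

One molecule, `CO[C:5]1([OH:1])[CH2:9]O1`, is a three-membered ring built from C5, C9 and an unlabelled oxygen atom. Neither molecule carries a formal charge. C5 bears four bonds, to the ring oxygen, to C9, to the oxygen of a methoxy group and to O1, the oxygen of a hydroxyl group that holds H1. C9 is a methylene carbon with two hydrogens, bonded to the ring oxygen and to C5. The other molecule, `[CH2:4]=[O:2]`, is formaldehyde: C4 is a methylene end, double-bonded to O2.

C9-C5 is one side of the three-membered ring: it breaks, and the ring opens. C9-C4 forms, joining the two molecules. O1-H1 breaks and O2-H1 forms, with the former H1 now on O2. C5-O1 rises to a double bond, and C4-O2 drops to a single bond. At the saddle point C5, O1, H1, O2, C4 and C9 form a ring of six atoms. What is new in the product `CO[C:5](=[O:1])O[CH2:9][CH2:4][OH:2]` is the carbonate at C5, with O1 double-bonded, and the two-carbon chain C9-C4 capped by a hydroxyl group on O2.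

The two barriers told here count from the separated molecules; in this class two molecules meet at the saddle point; all at B3LYP-D3(BJ)/def2-SVP, geometries and harmonic frequencies too, as ideal gases at 298.15 K and 1 atm each. From electronic to Gibbs free energy a barrier adds three changes: zero-point energy, thermal enthalpy, and entropy times minus the temperature. +12.3 kcal/mol: that is the correction of this step, whose barrier is 16.2 kcal/mol in electronic energy and 28.5 kcal/mol in free energy. +12.9 kcal/mol is the entropy term by itself: where two molecules moved and turned freely, one unit does so at the saddle point, and the rest has become vibration. Over 109 counted steps of the class: a median correction of +10.8 kcal/mol, +9.4 kcal/mol to +12.7 kcal/mol for four in five; this step's correction lies inside that range. An estimate for a further step of the class: its electronic barrier and 10.8 kcal/mol on top, give or take 1.9 kcal/mol; at least four counted steps in five bear that out. 16.2 kcal/mol plus 10.8 kcal/mol makes 27.0 kcal/mol; computed: 28.5 kcal/mol; the gap, 1.5 kcal/mol, lies inside the margin. With the geometries unchanged, a better level, ωB97M-V/def2-TZVP, gives this step an electronic barrier of 23.3 kcal/mol.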